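`COC(=O)C[C:4]#[N+:6][S-:2].c1cc([CH:7]=[CH2:3])cs1`

Let us put both reactions on the board and read the structures as drawn. The same molecule stands on the left of each, `COC(=O)C[C:4]#[N+:6][S-:2]`: C4 carries a methylene that bears the ester group, and C4 is triply bonded to N6, which carries S2. The alkene partner has a bare methylene end, C3, and a substituted end, C7. In `[CH2:3]=[CH:7]c1ccsc1` a 3-thienyl ring sits on C7, and in `[CH2:3]=[CH:7]C` a methyl group sits there. That group is the one change between the two reactions, and it stands on an atom that gains a bond. Two bonds form, C4-C3 and S2-C7, while C3-C7 drops to a single bond and C4-N6 goes from triple to double as drawn. The product, `COC(=O)CC1=NS[C@@H](c2ccsc2)C1` for the 3-thienyl case and `COC(=O)CC1=NS[C@H](C)C1` for the methyl case, holds a five-membered ring.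

The forecaster reasoned that a conjugating ring on C7 would narrow both frontier gaps and would stabilize any partial charge that might gather there. A methyl group should give only weak help. So the forecaster expected the 3-thienyl member to have the lower barrier, and it guessed a figure for the gap.

The level is ωB97M-V/def2-TZVP//B3LYP-D3(BJ)/def2-SVP in the gas phase and the energies are given in electronic energy, unless something else is named; a barrier is counted from the separated molecules. The blind forecast that the 3-thienyl member would have the lower barrier holds: the barrier in electronic energy above the separated molecules at ωB97M-V/def2-TZVP//B3LYP-D3(BJ)/def2-SVP in the gas phase for the 3-thienyl member, 7.0 kcal/mol, is lower than that for the methyl member, 9.2 kcal/mol. Side by side on the board, the barrier in electronic energy above the separated molecules at ωB97M-V/def2-TZVP//B3LYP-D3(BJ)/def2-SVP in the gas phase of the 3-thienyl member lies 2.2 kcal/mol below that of the methyl member. The blind forecast of 2.5 kcal/mol for the gap by which the 3-thienyl member would lie below the other, both barriers taken in electronic energy above the separated molecules at ωB97M-V/def2-TZVP//B3LYP-D3(BJ)/def2-SVP in the gas phase, came out 0.3 kcal/mol too large, which counts as a hit. On the board beside them goes a second pair: the barrier in electronic energy above the separated molecules at B3LYP-D3(BJ)/def2-SVP in the gas phase for the 3-thienyl member, -0.2 kcal/mol, is lower than that for the methyl member, 4.7 kcal/mol.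

Now we look at each transition state in turn, bond by bond. The group stands on C7. The next bond to ask about is S2-C7. In the optimised structures, S2-C7 at the transition state of the methyl member, 2.86 Å, is shorter than that bond at the transition state of the 3-thienyl member, 3.00 Å. Then we go to the other end of the alkene, where C3 meets C4. The calculation has C4-C3 at 2.19 Å at the transition state of the 3-thienyl member and C4-C3 at 2.22 Å at the transition state of the methyl member.

By bond order is meant the Wiberg bond order in the IAO basis, at B3LYP-D3(BJ)/def2-SVP. How far have the two forming bonds come? The mean share of their change in bond order that the two forming bonds have made at the transition state of the methyl member, 26%, and that at the transition state of the 3-thienyl member, 25%, are about the same. The transition state is early in both members. How evenly do they change? The synchronicity at the transition state of the methyl member, 0.91, is larger than that at the transition state of the 3-thienyl member, 0.78. And where does the step end? The reaction energy in electronic energy between the separate, relaxed molecules of the two sides at ωB97M-V/def2-TZVP//B3LYP-D3(BJ)/def2-SVP in the gas phase for the 3-thienyl member, -54.2 kcal/mol, is higher than that for the methyl member, -55.9 kcal/mol.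

Does the S2-C7 distance at the transition state go along with the barrier in this pair?

In this pair the lower barrier in electronic energy above the separated molecules at ωB97M-V/def2-TZVP//B3LYP-D3(BJ)/def2-SVP in the gas phase goes with the longer S2-C7 distance at the transition state.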